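Bonds to settle in `C[Si](C)(C)[c:2]1c(=O)o[cH:5][cH:1][cH:3]1.Br[C:6]#[CH:9]>>C[Si](C)(C)[C@@:2]12C(=O)O[C@@H:5]([CH:1]=[CH:3]1)[C:6](Br)=[CH:9]2`: C2-C9 and C5-C6 form, and none breaks. As drawn, from left to right, this step is a Diels-Alder reaction of a 2-pyrone with an alkyne. The pyrone `C[Si](C)(C)[c:2]1[cH:3][cH:1][cH:5]oc1=O` is a six-membered lactone ring, running from C2 through the carbonyl carbon, the ring oxygen, C5 and C1 to C3. C2 carries the trimethylsilyl group, and C5 carries a hydrogen and the ring oxygen. C3 and C1 carry one hydrogen each. The alkyne `[CH:9]#[C:6]Br` is bromoethyne, with the bromine on C6 and a hydrogen on C9. C9, with its hydrogen, bonds to the silyl-bearing C2, and C6, with its bromine, bonds to C5, next to the ring oxygen. In the diene, C2-C3 and C1-C5 each drop to a single bond, and C3-C1 rises to a double bond. C9-C6 drops to a double bond. The product is bicyclic, with C2 and C5 as bridgeheads joined by three two-atom bridges: C3 and C1, C9 and C6, and the lactone's carbonyl carbon and oxygen. The drawn product has stereocentres at C2 and C5. The barriers told here are electronic energies, all at B3LYP-D3(BJ)/def2-SVP; the structures are the gas-phase ones throughout, and a solvent model is laid on them in single-point calculations; the zero of every barrier is the separated molecules. In the gas phase this step's barrier is 18.5 kcal/mol; in a conductor-like polarizable continuum model of acetonitrile it is 19.5 kcal/mol; the shift with the change of medium is +1.0 kcal/mol. Among the steps counted for the class, 389 in all, the median of the shifts is +1.3 kcal/mol, and +0.4 kcal/mol to +2.2 kcal/mol is the span of eight in ten; this step belongs to those counted and lies within that span. Turning to a further step of this class, the class's rule gives that step's barrier in the conductor-like model of acetonitrile as the one in the gas phase plus 1.3 kcal/mol, in most cases within 0.9 kcal/mol, the span's greatest distance from the median; the margin takes up the spread of the shift: how near a continuum model comes to a real solvent is another matter; with 0.9 kcal/mol of margin on 1.3 kcal/mol, eight cases of ten share the sign of the shift, while its size runs from +0.4 kcal/mol to +2.2 kcal/mol. For the step at hand, 18.5 kcal/mol plus 1.3 kcal/mol gives 19.8 kcal/mol, and the calculation in the conductor-like model of acetonitrile has 19.5 kcal/mol, a distance of 0.3 kcal/mol, inside the margin; without the 1.3 kcal/mol of the rule the gap is 1.0 kcal/mol.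

How often such an estimate holds was counted on some computed cases of the class; for further cases it may hold less often.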